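What could the forecaster see, and what was hidden from it? It saw the two drawn reactants, the drawn product, the bonds that change and the method; it saw no number. To name the reactants: partner A is `[H][H]`, which bears Ha and Hb, and partner B is `C=[C:9]=[N:7][CH:4]=[CH2:3]`, which bears C3, C4, N7 and C9. The labelled reaction is `C=[C:9]=[N:7][CH:4]=[CH2:3].[H][H]>>C=[CH:9]/[N:7]=[CH:4]\[CH3:3]`. From the drawing alone anyone can read the bookkeeping. C9-Ha forms, C3-Hb forms and Ha-Hb breaks. C9-N7 drops to a single bond, C4-N7 rises to a double bond, and C3-C4 drops to a single bond. The reacting atoms form a ring of six atoms at the transition state.

How did the forecaster get from there to numbers? The forecaster reasoned that the strong bond of the hydrogen molecule would have to stretch before the new bonds to carbon could repay anything. It thought that the small molecule could reach both carbon ends only if the conjugated chain bent inward. The forecaster judged that the cumulated carbon C9 should ease the cost somewhat, yet it still expected a costly climb. For the geometry, the forecaster pictured the two hydrogen atoms leaving as a pair. It expected Ha-Hb to be elongated but unbroken, and it expected C9-Ha to be still distant from a finished bond. The forecaster argued that the product should lie much below the reactants, but it reasoned that the geometric demand would keep the transition state from coming soon on the path, and it guessed a central one.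

What has to be known before any of this can be weighed? The geometry of the saddle point comes before the energies, and there the bond that breaks. The optimised reactant has Ha-Hb measuring 0.76 Å at the reactant end of the path, and the saddle point has Ha-Hb measuring 0.90 Å at the transition state. On this distance, the forecast of 1.02 Å for Ha-Hb came out 0.12 Å too long, which counts as a hit. Where does Ha stand with respect to its new carbon? The calculation places C9-Ha measuring 1.58 Å, against C9-Ha measuring 1.10 Å at the product end of the path. The blind forecast of 1.55 Å for C9-Ha at the transition state came out 0.03 Å too short, which counts as a hit. What about the other end of the chain? There the same structure shows C3-Hb measuring 1.70 Å.

How high is the climb? An energy needs its convention: unless something else is named, an energy here is an electronic energy at B3LYP-D3(BJ)/def2-SVP in the gas phase, and a barrier is counted from the complex of the two partners. With that settled, the computed path has a 22.4 kcal/mol barrier in electronic energy above the complex of the two partners at B3LYP-D3(BJ)/def2-SVP in the gas phase. As to its height, the blind forecast of 38.0 kcal/mol for the barrier in electronic energy above the complex of the two partners at B3LYP-D3(BJ)/def2-SVP in the gas phase came out 15.6 kcal/mol too high. What lies at the other end? The computation yields a reaction energy of -41.9 kcal/mol in electronic energy between the minima at the two ends of the path at B3LYP-D3(BJ)/def2-SVP in the gas phase.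

How much of the bonding has changed at the top? Lengths alone do not say, and a second convention is needed: the bond orders are of Wiberg's kind, in the IAO basis and the charges are IAO charges. Bond by bond, Ha-Hb stands at 40% of its change in bond order at the transition state, C9-Ha stands at 33% of its change in bond order and C3-Hb stands at 29% of its change in bond order. Over all of them, the three forming and breaking bonds have made 34% of their change in bond order on average. Regarding the place of the saddle point on the path, the blind forecast that the transition state would be central does not hold: the transition state is early.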